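The benzyl member: `[CH:6]#[N+:4][CH2-:7].c1ccc(CC[C:8]#[CH:3])cc1>>c1ccc(CC[C:8]2=[CH:3][CH2:7][N:4]=[CH:6]2)cc1`
The propyl member: `[CH:6]#[N+:4][CH2-:7].CCCC[C:8]#[CH:3]>>CCCC[C:8]1=[CH:3][CH2:7][N:4]=[CH:6]1`
Each of the two reactions drawn here, read from left to right, is a 1,3-dipolar cycloaddition of a nitrile ylide to an alkyne.

Same in the benzyl member and the propyl member: the nitrile ylide. Its atoms run C6, N4, C7: C6 bears one hydrogen and a triple bond to N4, N4 bears the formal plus charge, and C7 is a methylene carbon with the formal minus charge. Same too: the alkyne is terminal, with C3 bearing one hydrogen and C8 bearing the carbon chain. Two bonds form in each reaction: C6-C8 and C7-C3. None breaks as drawn. C8-C3, a triple bond in the alkyne, is drawn as a double bond in the product, and so is C6-N4, a triple bond in the nitrile ylide. Now the changed group. C8 carries a methylene carbon in both members, and that methylene carries the group that differs. In the benzyl member it is a benzyl group, a second methylene with a phenyl ring on it; in the propyl member it is a propyl group, a straight chain of three carbons. The group sits one carbon away from C8, on the atom next to a reacting atom. Each product is a five-membered ring holding one nitrogen, one methylene carbon and two double bonds, one carbon-nitrogen and one carbon-carbon, with the side chain attached to the ring.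

Both media are asked on one set of geometries, optimised in the gas phase; gaps of 1.0 kcal/mol or less are left uncalled; either member's barrier starts from the separated molecules; electronic energy and the level B3LYP-D3(BJ)/def2-SVP hold for every barrier here.

The benzyl member's barrier stands at 5.4 kcal/mol and the propyl member's at 7.6 kcal/mol in the gas phase; the benzyl member's is the lower by 2.2 kcal/mol.

The barriers in a conductor-like polarizable continuum model of acetonitrile are 8.7 kcal/mol for the benzyl member and 10.0 kcal/mol for the propyl member; the benzyl member's is the lower by 1.3 kcal/mol.

The barriers move by +3.3 kcal/mol for the benzyl member and by +2.4 kcal/mol for the propyl member between the gas phase and the conductor-like model of acetonitrile; the gap, the propyl member's barrier less the benzyl member's, goes from +2.2 kcal/mol to +1.3 kcal/mol: a move of 0.9 kcal/mol.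

Over 136 counted pairs, made of 153 reactions of this class, the sizes of the moves have these medians: 1.8 kcal/mol for a barrier, 0.5 kcal/mol for a gap; for eight of ten gaps the move is 0.9 kcal/mol or less; 99 of the pairs have a gap that is called in the gas phase: in the conductor-like model of acetonitrile the order is kept in 89 of these, turned round in none and too close to call in 10; this pair is among those counted.

For a further pair of this class, the gap in the gas phase stands for the gap in the conductor-like model of acetonitrile, give or take 0.9 kcal/mol in eight cases of ten; the barriers themselves move at least twice as far: 1.8 kcal/mol in the median against 0.5 kcal/mol; what is counted is how the change of medium carries through a pair, not the error of the continuum model.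

The gap of this pair moves by 0.9 kcal/mol, which lies within the 0.9 kcal/mol of eight in ten; the benzyl member has the lower barrier in the gas phase and in the conductor-like model of acetonitrile alike: the order holds.

How often such an estimate holds was counted on some computed cases of the class; for further cases it may hold less often.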